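Before any number is quoted, it pays to ask what the drawn structures already tell. The reaction is `CO[CH:1]=[C:3]=O.C1CO[CH:4]=[CH:6]C1>>CO[C@H:1]1[C:3](=O)[C@H:6]2CCCO[C@@H:4]12`. In the ketene `CO[CH:1]=[C:3]=O`, C1 bears a methoxy group and a hydrogen, and C3 is the central carbon, doubly bonded to C1 on one side and to oxygen on the other. In the cyclic partner `C1CO[CH:4]=[CH:6]C1`, C4 is bonded to the ring oxygen, while C6 is bonded to a ring methylene group. The product `CO[C@H:1]1[C:3](=O)[C@H:6]2CCCO[C@@H:4]12` holds a four-membered ring fused to the six-membered one that was already there. Two bonds form: C1-C4 is a new bond, and C3-C6 is a new bond. C1-C3 drops to a single bond, and C6-C4 drops to a single bond as well. The carbonyl oxygen stays on C3, and the methoxy group ends up next to the carbon that carries the ring oxygen.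

So much is plain reading. How high is the saddle point of this step? A sceptic has to ask back at once: how high in which energy, counted from where, by which method, in which surroundings? The convention comes before the answer: energies are given in electronic energy at ωB97M-V/def2-TZVP//B3LYP-D3(BJ)/def2-SVP in the gas phase, unless something else is named, and a barrier is counted from the separated molecules. Under that convention the step has a barrier of 6.1 kcal/mol in electronic energy above the separated molecules at ωB97M-V/def2-TZVP//B3LYP-D3(BJ)/def2-SVP in the gas phase.

Is that the only value this one saddle point can carry? What do other methods return when the geometries are kept fixed? Side by side, on the geometries optimised at B3LYP-D3(BJ)/def2-SVP, the saddle point's and those of the minima on both sides, the barrier in electronic energy above the separated molecules in the gas phase comes to 0.1 kcal/mol at B3LYP-D3(BJ)/def2-SVP, 4.8 kcal/mol at M06-2X/6-311+G(d,p), 5.9 kcal/mol at M06-2X/def2-TZVP, 0.9 kcal/mol at PBE0-D3(BJ)/def2-TZVP and 6.1 kcal/mol at ωB97M-V/def2-TZVP.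

How far does each method stand from the one that supplied the geometries? Taking the methods one at a time, set against B3LYP-D3(BJ)/def2-SVP, M06-2X/6-311+G(d,p)//B3LYP-D3(BJ)/def2-SVP raises the barrier, counted from the separated molecules, by 4.7 kcal/mol, both in electronic energy in the gas phase. With the other basis set, set against B3LYP-D3(BJ)/def2-SVP, M06-2X/def2-TZVP//B3LYP-D3(BJ)/def2-SVP raises the barrier, counted from the separated molecules, by 5.9 kcal/mol, both in electronic energy in the gas phase. For the remaining hybrid, set against B3LYP-D3(BJ)/def2-SVP, PBE0-D3(BJ)/def2-TZVP//B3LYP-D3(BJ)/def2-SVP moves the barrier, counted from the separated molecules, by 0.8 kcal/mol, which counts as about the same, both in electronic energy in the gas phase.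

One question is left: what does a surrounding medium do to the value? Two solvents were each treated with two continuum models. For acetonitrile, going from the gas phase to a conductor-like polarizable continuum model of acetonitrile at B3LYP-D3(BJ)/def2-SVP, in electronic energy, lowers the barrier, counted from the separated molecules, by 1.8 kcal/mol. With the second model of the same solvent, going from the gas phase to the SMD (solvation model based on density) continuum model of acetonitrile at B3LYP-D3(BJ)/def2-SVP, in electronic energy, lowers the barrier, counted from the separated molecules, by 1.9 kcal/mol. Turning to toluene, going from the gas phase to a conductor-like polarizable continuum model of toluene at B3LYP-D3(BJ)/def2-SVP, in electronic energy, moves the barrier, counted from the separated molecules, by 0.9 kcal/mol, which counts as about the same. Finally, going from the gas phase to the SMD (solvation model based on density) continuum model of toluene at B3LYP-D3(BJ)/def2-SVP, in electronic energy, moves the barrier, counted from the separated molecules, by 0.4 kcal/mol, which counts as about the same.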